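Exam question: which bonds does this step make, and where does the step stand within its class?

The reaction as drawn is `O=[C:9]=[CH:1]C(F)(F)F.COC(=O)OC[CH:6]=[O:4]>>COC(=O)OC[C@@H:6]1[C@@H:1](C(F)(F)F)[C:9](=O)[O:4]1`. The step drawn here, read from left to right, is a [2+2] cycloaddition of a ketene with a carbonyl compound to a beta-lactone.

On the left, C1 carries a trifluoromethyl group and one hydrogen. Its neighbour C9 is joined to C1 by a double bond and to a terminal oxygen by a second double bond. The other molecule on the left is an aldehyde, with O4 as its carbonyl oxygen. C6 carries one hydrogen and a methylene group, and that methylene carbon is bonded to an oxygen of a methyl carbonate group. The right side holds one molecule, the beta-lactone, which contains a four-membered ring of three carbons and one oxygen.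

Two new bonds link the two molecules of the left side. C1-C6 forms between a carbon of the ketene and the aldehyde carbon. C9-O4 forms between the central carbon of the ketene and the aldehyde oxygen. The drawing shows no atom leaving its partner: C1-C9 drops to a single bond, and C6-O4 drops to a single bond. In the ring, O4 stands between C6 and C9, and C1 stands between C6 and C9, with C9 as the lactone carbonyl carbon. In the product, C1 and C6 each have four different neighbours, and the drawing fixes the configuration at both.

All energies are electronic energies in the gas phase; both levels are run on one set of geometries, from B3LYP-D3(BJ)/def2-SVP; reaction energies are differences between the separate, relaxed molecules of the two sides. For this step the calculation gives a reaction energy of -28.7 kcal/mol at B3LYP/def2-SVP and of -34.5 kcal/mol at B3LYP-D3(BJ)/def2-SVP: the reaction energy shifts by -5.8 kcal/mol. Over 383 counted steps of this class, shifts run from -7.2 kcal/mol to -4.3 kcal/mol in eight cases of ten, with a median of -5.6 kcal/mol; this step is among those counted and lies inside that span. With a further step of this class in hand, take 5.6 kcal/mol off its reaction energy at B3LYP/def2-SVP to estimate the one at B3LYP-D3(BJ)/def2-SVP; the margin is 1.6 kcal/mol (how far the span above reaches from its median); that margin is on the change of level alone. For this step the rule yields -28.7 kcal/mol less 5.6 kcal/mol, that is -34.3 kcal/mol, against -34.5 kcal/mol at B3LYP-D3(BJ)/def2-SVP, a gap of 0.2 kcal/mol, inside the margin.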